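`CC(=O)[N-:7][N+:6](C)=[CH2:8].Fc1ccc([C:3]#[CH:9])cc1>>CC(=O)[N:7]1[N:6](C)[CH2:8][C:3](c2ccc(F)cc2)=[CH:9]1`

`CC(=O)[N-:7][N+:6](C)=[CH2:8].CC(C)[C:3]#[CH:9]>>CC(=O)[N:7]1[N:6](C)[CH2:8][C:3](C(C)C)=[CH:9]1`

Read from left to right, both reactions drawn here are of one class: each is a 1,3-dipolar cycloaddition of an azomethine imine to an alkyne.

The two reactions differ in one group, the one on C3 of the alkyne: the 4-fluorophenyl member carries a benzene ring with fluorine para to the ring carbon bonded to C3, and the isopropyl member carries a branched three-carbon group joined through its central carbon. The other partner is the same azomethine imine in both members. Its chain runs from the methylene end C8 through N6 to N7, with a double bond between C8 and N6, a formal positive charge on N6 and a formal negative charge on N7. N6 bears a methyl group and N7 an acetyl group. Each alkyne is terminal: C3 is triply bonded to C9, and C9 bears one hydrogen. In both reactions two bonds form, C8-C3 and N7-C9, and no bond breaks. C8-N6 drops to a single bond, and C3-C9 is drawn as a double bond in the product. The formal charges on N6 and N7 are absent from the drawn products. The changed group is bonded directly to C3, an atom that gains a bond. Each product is a five-membered ring with two adjacent nitrogen atoms and one carbon-carbon double bond. Its ring atoms run N7, N6, C8, C3, C9, and the ring keeps the methyl, the acetyl and the changed group on their original atoms.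

Gaps of 1.0 kcal/mol or less are left uncalled; the two barriers have the same kind of zero: the separated molecules; each structure is optimised at B3LYP-D3(BJ)/def2-SVP, and the harmonic frequencies are computed on it at the same level; the barriers are given at B3LYP-D3(BJ)/def2-SVP, in the gas phase, all of them; for the free energies every molecule counts as an ideal gas at 1 atm and 298.15 K; two freely moving molecules have become one body at the saddle point, which trades translation and rotation for vibration, and the free energy counts this trade where the electronic energy does not.

In electronic energy the barrier is 8.5 kcal/mol for the 4-fluorophenyl member and 8.7 kcal/mol for the isopropyl member; with 0.2 kcal/mol between the two, the barriers are too close to call.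

In free energy, the 4-fluorophenyl member has a barrier of 21.0 kcal/mol and the isopropyl member one of 22.5 kcal/mol, a gap of 1.5 kcal/mol with the 4-fluorophenyl member as the lower.

The barriers move by +12.5 kcal/mol for the 4-fluorophenyl member and by +13.8 kcal/mol for the isopropyl member between electronic energy and free energy; the isopropyl member's barrier less the 4-fluorophenyl member's makes a gap of +0.2 kcal/mol before the change and of +1.5 kcal/mol after, a move of 1.3 kcal/mol.

Over 99 counted pairs, made of 121 reactions of this class, the same change of the kind of energy moves a barrier by 13.4 kcal/mol in the median and a pair's gap by 0.6 kcal/mol, sizes without sign; eight of ten gaps move by 1.1 kcal/mol or less; among the 71 pairs with a called gap in electronic energy the order is the same in free energy for 62, the other way round for none and too close to call for 9; this pair is one of those counted.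

With a further pair of the class in view, the gap in free energy is usually found within 1.1 kcal/mol of the gap in electronic energy; a barrier by itself moves by 13.4 kcal/mol in the median, at least twice as far as a gap (0.6 kcal/mol); these numbers leave aside how near the harmonic treatment comes to the truth.

With 1.3 kcal/mol, the move of this pair's gap lies beyond the allowance of 1.1 kcal/mol; the order of the two is too close to call in electronic energy and called in free energy, with the 4-fluorophenyl member the lower.

How often such an estimate holds was counted on some computed cases of the class; for further cases it may hold less often.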